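Let us put the ring on the board as drawn. The reactant is `O=[C:6]1N[CH2:5]C[NH:1]1`, a five-membered ring in which the carbon C6 carries the doubly bonded oxygen and sits between two nitrogens; a two-carbon bridge joins those nitrogens on the other side. The product is `O=[C:6]1N[CH-:5]C[NH2+:1]1`. We read the difference atom by atom. H5 starts on C5, one of the bridge carbons, and ends on N1, the nitrogen at the opposite end of the bridge. That means C5-H5 breaks and N1-H5 forms. In the product drawing C5 bears a formal negative charge and N1 a formal positive one, with two hydrogens on it. Nothing leaves the molecule. Going round from N1 to H5 to C5 and back through the bridge carbon between them, the reacting atoms form a ring of four atoms at the transition state.

Before we ask anything of this molecule itself, what do we have to lean on?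

What makes these reactions one class: N1-H5 forms, C5-H5 breaks, and C6-N1 changes its bond order; one reactant molecule; the data set of Grambow, Pattanaik and Green, computed anew at B3LYP-D3(BJ)/def2-SVP. Nothing else is shared by rule. The numbers of the class are counted over 52 of the reactions of this class from the data set of Grambow, Pattanaik and Green that we have computed anew, drawn by lot, each with a path of our own that joins its two ends.

We begin with geometry. How long is the breaking bond at those saddle points? The collected transition states show a median C5-H5 length of 1.39 Å at the transition states of the class, and toward the upper end a 90th-percentile C5-H5 length of 1.57 Å. For the forming bond we have a 90th-percentile N1-H5 length of 1.27 Å.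

Now we carry those lengths over to our ring. For the new bond to nitrogen, the class card's estimate of 1.18 Å for N1-H5 at the transition state, made without this reaction, came out exactly right. For the bond to carbon, the class card's estimate of 1.39 Å for C5-H5 at the transition state, made without this reaction, came out 0.37 Å too short. The optimised saddle point of our own reaction has lengths of 1.18 Å for N1-H5 and 1.76 Å for C5-H5 at the transition state. Where along the path does that put it? In the calculation, the transition state is late.

Now the energies, and a convention is needed before we write one down: barriers are counted from the minimum at the reactant end of the path; unless something else is named they are given in electronic energy, in the gas phase, at ωB97M-V/def2-TZVP//B3LYP-D3(BJ)/def2-SVP.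

How high do the members sit? The anchor is a median barrier of the class of 69.9 kcal/mol in electronic energy above the minimum at the reactant end of the path. Near the top of the spread we find a 90th-percentile barrier of the class of 83.9 kcal/mol.

How good is a median as a forecast for a single member? Testing the card on itself yields a mean absolute error of 6.9 kcal/mol for the card's own estimate of the barrier in electronic energy (the median of the other members), each member left out in turn. Counted another way, for 13% of the members the left-out estimate lies within two kcal/mol of the calculated barrier.

What does that procedure say for our ring, and how does it fare? Here the class card's estimate of 69.8 kcal/mol for the barrier in electronic energy above the minimum at the reactant end of the path at ωB97M-V/def2-TZVP//B3LYP-D3(BJ)/def2-SVP in the gas phase, made without this reaction, came out 15.0 kcal/mol too low.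

What remains is the molecule's own numbers. How much does the charge-separated product cost against the neutral ring? The two minima are separated by a reaction energy of 79.1 kcal/mol in electronic energy between the minima at the two ends of the path at ωB97M-V/def2-TZVP//B3LYP-D3(BJ)/def2-SVP in the gas phase. And the climb to the four-atom saddle point comes out as an 84.8 kcal/mol barrier in electronic energy above the minimum at the reactant end of the path at ωB97M-V/def2-TZVP//B3LYP-D3(BJ)/def2-SVP in the gas phase.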